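Next to the reacting atoms in `CC(C)(C)[C:5]1=[C:7](C)[CH2:1][C:3](=[O:6])[CH2:4]1>>CC(C)(C)[C:5]([C:7](C)=[CH2:1])=[CH2:4].[C-:3]#[O+:6]` sit a tert-butyl group on C5 and a methyl group on C7.

The step drawn here, read from left to right, is a cheletropic loss of carbon monoxide from a cyclic ketone to a diene.

The left side is one molecule, a five-membered cyclic ketone with one double bond in the ring. Its carbonyl carbon C3 bears O6 and has two ring neighbours, the methylene carbons C1 and C4. C1 is joined to C7, C4 is joined to C5, and the ring double bond is C5-C7. The right side holds two molecules. One is an open-chain diene, with methylene ends at C1 and C4 and inner carbons C5 and C7. The other is carbon monoxide, made up of C3 and O6, with a formal negative charge on C3 and a formal positive charge on O6. Two bonds break: C4-C3 and C1-C3. No pair of atoms that stands apart in the ketone is bonded on the product side. C4-C5 rises to a double bond. C7-C1 rises to a double bond. C5-C7 drops to a single bond. C3-O6 is double in the ketone and triple in carbon monoxide.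

Each reaction energy is taken between the separate, relaxed molecules of the two sides; the comparison is of electronic energies in the gas phase; both levels are run on one set of geometries, from B3LYP-D3(BJ)/def2-SVP.

At B3LYP/def2-SVP this step's reaction energy is 30.3 kcal/mol; at B3LYP-D3(BJ)/def2-SVP it is 33.1 kcal/mol; the shift is +2.8 kcal/mol.

For this class (454 counted steps), shifts run from +2.7 kcal/mol to +4.2 kcal/mol in eight cases of ten, with a median of +3.7 kcal/mol; this step, one of those counted, lies inside that span.

On a further step of the class, the reaction energy at B3LYP-D3(BJ)/def2-SVP is estimated as the one at B3LYP/def2-SVP plus 3.7 kcal/mol, allowing 1.0 kcal/mol, as far as that span reaches from the median; such a margin covers the move from one level to the other and says nothing of the error left at the second.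

This step by the rule: 30.3 kcal/mol plus 3.7 kcal/mol comes to 34.0 kcal/mol; the value computed at B3LYP-D3(BJ)/def2-SVP is 33.1 kcal/mol, a gap of 0.9 kcal/mol, inside the margin. On the same geometries the more reliable ωB97M-V/def2-TZVP gives this step a reaction energy of +26.6 kcal/mol.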